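How far along its path does the saddle point of this rearrangement lie, and does this step go with the others of its class?

Begin with the groups on the reacting atoms, as the reaction draws them: `CS[C:5]([O:4][CH2:3][C:8](c1ccco1)=[CH2:7])=[S:6]>>CS[C:5](=[O:4])[S:6][CH2:7][C:8](c1ccco1)=[CH2:3]`. On the left, C5 holds O4 by a single bond, S6 by a double bond and a methylthio group by a single bond. O4 is joined to C3, a methylene carbon, and C3 is joined to C8. C8 carries a furan ring, attached through the ring carbon next to the ring oxygen, and it holds C7, the other methylene carbon, by a double bond. Both methylene ends, C3 and C7, bear two hydrogens and no other group.

As drawn, from left to right, this step is a concerted [3,3] rearrangement of an O-allylic thiono compound to the S-allylic thiolo compound.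

Now follow the atoms across the arrow. S6-C7 forms, a new bond between the sulfur on C5 and the methylene end C7. O4-C3 breaks, and that parts the other methylene end from the oxygen. On the side of the heteroatoms, C5-O4 rises to a double bond and S6-C5 drops to a single bond. On the side of the carbons, C3-C8 rises to a double bond and C8-C7 drops to a single bond.

On the right, then, C5 holds O4 by a double bond and S6 by a single bond, S6 is joined to C7, and C7 is joined to C8, which holds C3 by a double bond. The two groups stay where they were drawn: the methylthio group on C5, the middle atom of O4, C5 and S6, and the furan ring on C8, the middle atom of C3, C8 and C7.

In the calculation, C3, O4, C5, S6, C7 and C8 form a ring of six atoms at the saddle point, in the shape of a boat.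

A bond's progress is the share made of its change in Wiberg bond order from end to end of the path; the energies, electronic, in the gas phase, at B3LYP-D3(BJ)/def2-SVP, count from the minimum at the reactant end of the path. The step has a barrier of 24.3 kcal/mol and a reaction energy of -12.3 kcal/mol. At the saddle point S6-C7 measures 2.55 Å (bond order 0.32) and O4-C3 measures 1.88 Å (bond order 0.45). At the saddle point the two forming and breaking bonds have come 42% of their way on the mean; its class, 205 steps computed alike, has a median of 42%, with eight of ten from 40% to 44%: this step lies inside that span. Halved at the median of their reaction energies, -11.7 kcal/mol, these steps show a median of 41% at the saddle points of the more downhill half and of 43% in the other half: 2 points apart, the more downhill half the less far along, but step by step the tie is weak (a correlation of +0.47 between reaction energy and progress; under +0.50): in this class the two halves do not part clearly; this step is of the more downhill half. Three classes, computed alike and ordered by their median reaction energies, each with that median and, behind it, the median of how far the bonds have come at its saddle points: an oxidation of a sulfoxide to a sulfone by a peracid, 47 steps: -64.1 kcal/mol, 24%; this step's class, 205 steps: -11.7 kcal/mol, 42%; a retro-hetero-Diels-Alder loss of sulfur dioxide from a sultine to a diene, 276 steps: +7.3 kcal/mol, 55%. Over the steps of this step's class the bond in S6-C7's place is the further along at the saddle point in 0 of every 100, the one in O4-C3's place in 77; in 23 the two are level or no call can be made; for this step no call can be made. On a next step of this step's class allow for 2 points to either side of the class's median: eight of ten or more of its steps lie within that.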